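`[CH:2]#[N+:6][CH2-:4].COC[C:1]#[CH:5]>>COC[C:1]1=[CH:5][CH2:4][N:6]=[CH:2]1`

`[CH:2]#[N+:6][CH2-:4].CC(C)(C)[C:1]#[CH:5]>>CC(C)(C)[C:1]1=[CH:5][CH2:4][N:6]=[CH:2]1`

The two reactions shown share their class: either one, taken from left to right as drawn, is a 1,3-dipolar cycloaddition of a nitrile ylide to an alkyne.

The single change between the two structures is the group on C1: a methoxymethyl group in the methoxymethyl member, a tert-butyl group in the tert-butyl member. On the left-hand side of each reaction stand two molecules: the nitrile ylide, with the chain C2, N6, C4, and an alkyne with its triple bond between C1 and C5, where C5 carries hydrogen and C1 the changed group. On the right-hand side stands one molecule, a five-membered ring of C1, C5, C4, N6 and C2. It has two bonds that the left-hand side lacks, C2-C1 and C4-C5, and in both members no drawn bond breaks. C1-C5 drops to a double bond, the carbon-nitrogen triple bond becomes a double bond, and the formal charges of the ylide are gone. The changed group sits directly on C1 on both sides: on an alkyne carbon on the left, and on the right on the ring carbon that holds the new bond C2-C1.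

A difference of 1.0 kcal/mol or less is too close to call; above that, the lower reaction energy is the more negative or less positive one; the same structures, optimised at B3LYP-D3(BJ)/def2-SVP, are used for both kinds of energy, and the harmonic frequencies come from that level; the level B3LYP-D3(BJ)/def2-SVP and the gas phase are common to the four reaction energies; a reaction energy is, for both members, the difference between the separate, relaxed molecules of the two sides, left-hand side subtracted from right-hand side; in the free energies the temperature is 298.15 K and each molecule is an ideal gas at 1 atm; both reactions join two molecules into one; the entropy lost with the free motion of two molecules enters only the free energy, with a plus sign.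

In electronic energy, -93.7 kcal/mol is computed as the reaction energy of the methoxymethyl member, -91.8 kcal/mol as that of the tert-butyl member, so that the methoxymethyl member lies 1.9 kcal/mol lower.

Taken in free energy, the reaction energy is -75.0 kcal/mol in the methoxymethyl member's case and -73.3 kcal/mol in the tert-butyl member's, so that the methoxymethyl member lies 1.7 kcal/mol lower.

The tert-butyl member's reaction energy less the methoxymethyl member's equals the energy of an exchange on paper, in which the tert-butyl member's reaction runs forwards and the methoxymethyl member's backwards.

On going from electronic energy to free energy the reaction energy of the methoxymethyl member shifts by +18.7 kcal/mol, the one of the tert-butyl member by +18.5 kcal/mol; the difference between the two changes by 0.2 kcal/mol, from +1.9 kcal/mol to +1.7 kcal/mol.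

Within the class (330 counted pairs from 305 reactions), the median shift of a reaction energy is 19.2 kcal/mol in size, the median change of a difference 0.4 kcal/mol; eight in ten differences change by 0.8 kcal/mol or less; of 193 pairs with a lower member in electronic energy, that member is still the lower in free energy in 169, the other one in none, and the call is too close in 24; this pair was itself counted for the class.

For a pair of the class that was not counted, estimate the difference in free energy by the one in electronic energy; eight times out of ten the two lie within 0.8 kcal/mol; in 169 of the 193 ranked pairs the lower member stays the same; one reaction energy alone shifts by 19.2 kcal/mol in the median, at least double the 0.4 kcal/mol of a difference; the 0.8 kcal/mol reflects how the differences scatter, not how accurate the harmonic treatment is.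

For this pair the rule is off by 0.2 kcal/mol, a miss within the 0.8 kcal/mol that covers eight pairs in ten; the ranking is the same both times: the methoxymethyl member lies lower in electronic energy and in free energy.

How often such an estimate holds was counted on some computed cases of the class; for further cases it may hold less often.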